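What does this step do to its atoms, and what margin belongs to a further step of its class?

In the drawing `C/[N:5]=[N+:7](\C)[N-:3]C(=O)C(F)(F)F.N#CC[CH:8]=[CH2:1]>>C[N:5]1[N:7](C)[N:3](C(=O)C(F)(F)F)[C@@H:8](CC#N)[CH2:1]1`, each reacting atom carries its own substituents: N5 and N7 a methyl group apiece, N3 a trifluoroacetyl group, C8 a cyanomethyl group and one hydrogen, C1 two hydrogens.

The step drawn here, read from left to right, is a 1,3-dipolar cycloaddition of an azimine to an alkene.

On the left stand two separate molecules. The azimine is a chain of three nitrogens, N5, N7 and N3, with a double bond between N5 and N7, a formal positive charge on N7 and a formal negative charge on N3. The carbonyl carbon of its acyl group is bonded directly to N3. The alkene has its double bond between C8 and C1; C1 is the methylene end, and the cyanomethyl group reaches C8 through its own methylene carbon.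

On the right stands one molecule with no formal charges: a five-membered ring of three nitrogens and two carbons, running N5, N7, N3, C8, C1 and back to N5, with no double bond in the ring. Two bonds form, N5-C1 and N3-C8, each between an end of the azimine chain and an end of the alkene. The two double bonds are gone: N5-N7 drops to a single bond, and C1-C8 drops to a single bond. C8 is a stereocentre in the product as drawn, bonded to N3, C1, the cyanomethyl group and its hydrogen.

Each reaction energy is taken between the separate, relaxed molecules of the two sides; one set of geometries, optimised at B3LYP-D3(BJ)/def2-SVP, serves both levels; all energies are electronic energies in the gas phase. This step's reaction energy is -37.6 kcal/mol at B3LYP/def2-SVP and -47.3 kcal/mol at B3LYP-D3(BJ)/def2-SVP; the shift is -9.7 kcal/mol. For this class (232 counted steps), the median shift is -9.4 kcal/mol, with eight of ten between -10.9 kcal/mol and -7.8 kcal/mol; this step is among those counted and lies inside that span. As to a further step of the class, its reaction energy at B3LYP/def2-SVP less 9.4 kcal/mol stands for the one at B3LYP-D3(BJ)/def2-SVP; the margin is 1.6 kcal/mol, as far as that span reaches from the median; such a margin covers the move from one level to the other and says nothing of the error left at the second. Worked on this step, -37.6 kcal/mol less 9.4 kcal/mol makes -47.0 kcal/mol; at B3LYP-D3(BJ)/def2-SVP the calculation gives -47.3 kcal/mol; 0.3 kcal/mol apart, inside the margin.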